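Two bonds have to be made in `O=C1CC[N+:4](=[CH2:7])[N-:1]1.C[C:8]#[C:2]c1ccoc1>>C[C:8]1=[C:2](c2ccoc2)[CH2:7][N:4]2CCC(=O)[N:1]21`: C7-C2 and N1-C8. C7-N4 drops to a single bond, and C2-C8, a triple bond on the left, is a double bond on the right. N4 carries the positive formal charge of `[CH2:7]=[N+:4]1CCC(=O)[N-:1]1` and N1 the negative one; C2 bears the furan ring of `C[C:8]#[C:2]c1ccoc1` and C8 its methyl group. The atoms C7, N4, N1, C8 and C2 make up a new five-membered ring in `C[C:8]1=[C:2](c2ccoc2)[CH2:7][N:4]2CCC(=O)[N:1]12`, fused to the ring already present, and the two rings share N4 and N1. The step drawn here, read from left to right, is a 1,3-dipolar cycloaddition of an azomethine imine to an alkyne.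

The saddle point and the minima on both sides were optimised at B3LYP-D3(BJ)/def2-SVP in gas phase; every other level in this discussion is a single point on those geometries. How high is the saddle point, and how far does that figure differ from level to level? What energy separates the two sides at each level? Unless the sentence names something else, read every energy as electronic energy at B3LYP-D3(BJ)/def2-SVP in the gas phase and every barrier as measured from the separated molecules.

The account of the barrier begins at the level of the optimisation, with a barrier that comes to 6.6 kcal/mol above the separated molecules, in electronic energy at B3LYP-D3(BJ)/def2-SVP in the gas phase. Keeping that functional and changing only the basis set, the calculation arrives at a barrier that comes to 11.0 kcal/mol above the separated molecules, in electronic energy at B3LYP-D3(BJ)/def2-TZVP//B3LYP-D3(BJ)/def2-SVP in the gas phase. The next pair of levels shares a functional and differs in basis set. Its first member yields a barrier that comes to 8.4 kcal/mol above the separated molecules, in electronic energy at M06-2X/6-31G(d)//B3LYP-D3(BJ)/def2-SVP in the gas phase. Its second member yields a barrier that comes to 12.5 kcal/mol above the separated molecules, in electronic energy at M06-2X/def2-TZVP//B3LYP-D3(BJ)/def2-SVP in the gas phase. Two levels remain, both with the basis set of the optimisation. One of them has a barrier that comes to 5.4 kcal/mol above the separated molecules, in electronic energy at PBE0-D3(BJ)/def2-SVP//B3LYP-D3(BJ)/def2-SVP in the gas phase. The other has a barrier that comes to 8.8 kcal/mol above the separated molecules, in electronic energy at ωB97X-D/def2-SVP//B3LYP-D3(BJ)/def2-SVP in the gas phase.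

Now the reaction energies. In the same order of levels, the step carries a -61.0 kcal/mol reaction energy between the separate, relaxed molecules of the two sides, in electronic energy at B3LYP-D3(BJ)/def2-SVP in the gas phase, and then a -51.4 kcal/mol reaction energy between the separate, relaxed molecules of the two sides, in electronic energy at B3LYP-D3(BJ)/def2-TZVP//B3LYP-D3(BJ)/def2-SVP in the gas phase. The next pair of levels assigns it a -62.0 kcal/mol reaction energy between the separate, relaxed molecules of the two sides, in electronic energy at M06-2X/6-31G(d)//B3LYP-D3(BJ)/def2-SVP in the gas phase, and then a -54.9 kcal/mol reaction energy between the separate, relaxed molecules of the two sides, in electronic energy at M06-2X/def2-TZVP//B3LYP-D3(BJ)/def2-SVP in the gas phase. The remaining two levels give a -69.9 kcal/mol reaction energy between the separate, relaxed molecules of the two sides, in electronic energy at PBE0-D3(BJ)/def2-SVP//B3LYP-D3(BJ)/def2-SVP in the gas phase, and then a -67.4 kcal/mol reaction energy between the separate, relaxed molecules of the two sides, in electronic energy at ωB97X-D/def2-SVP//B3LYP-D3(BJ)/def2-SVP in the gas phase.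

How far does each single point stand from the level of the optimisation, as far as the barrier is concerned? For the change of basis set alone, going from B3LYP-D3(BJ)/def2-SVP to B3LYP-D3(BJ)/def2-TZVP//B3LYP-D3(BJ)/def2-SVP, in electronic energy in the gas phase, raises the barrier, counted from the separated molecules, by 4.4 kcal/mol. The next pair of levels comes in turn. For its first member, going from B3LYP-D3(BJ)/def2-SVP to M06-2X/6-31G(d)//B3LYP-D3(BJ)/def2-SVP, in electronic energy in the gas phase, raises the barrier, counted from the separated molecules, by 1.8 kcal/mol. For its second member, going from B3LYP-D3(BJ)/def2-SVP to M06-2X/def2-TZVP//B3LYP-D3(BJ)/def2-SVP, in electronic energy in the gas phase, raises the barrier, counted from the separated molecules, by 5.9 kcal/mol. Of the last two levels, the first stands on the other side of the starting figure: going from B3LYP-D3(BJ)/def2-SVP to PBE0-D3(BJ)/def2-SVP//B3LYP-D3(BJ)/def2-SVP, in electronic energy in the gas phase, lowers the barrier, counted from the separated molecules, by 1.2 kcal/mol. For the last level, going from B3LYP-D3(BJ)/def2-SVP to ωB97X-D/def2-SVP//B3LYP-D3(BJ)/def2-SVP, in electronic energy in the gas phase, raises the barrier, counted from the separated molecules, by 2.2 kcal/mol.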